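To the forecaster these two structures looked like a reactive pair. I set the step down as drawn: `[CH2:1]=[NH+:3][CH2-:6].COC[CH:9]=[CH2:5]>>COC[C@H:9]1[CH2:6][NH:3][CH2:1][CH2:5]1`. The step drawn here, read from left to right, is a 1,3-dipolar cycloaddition of an azomethine ylide to an alkene. Partner A is `[CH2:1]=[NH+:3][CH2-:6]`, which bears C1, N3 and C6, and partner B is `[CH2:5]=[CH:9]COC`, which bears C5 and C9.

I read the drawing before anything else. Partner A is a chain of three atoms, C1, N3 and C6, with a positive charge drawn on N3 and a negative charge on C6. Partner B has the double bond C5-C9, and the methoxymethyl group stands on C9. Two bonds form, C1-C5 and C6-C9. C1-N3 drops to a single bond, and so does C5-C9. The product has a five-membered ring of C1, N3, C6, C9 and C5. That much is settled.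

Now I follow the forecaster. The forecaster reasoned that partner A carries no substituent at either end and no withdrawing group on nitrogen. It judged partner A to be a high-lying, electron-rich donor. It thought the ether oxygen of partner B too remote to polarize the double bond. The forecaster concluded that the addition should be facile. It expected a strongly exothermic step as well. The forecaster reasoned that such an easy step should have an early transition state. It argued that C5, the unsubstituted end, should take its bond more readily. It expected C1-C5 to be somewhat shorter than C6-C9. It expected both bonds to stay long at the transition state.

I turn to the calculation and take the height of the step. Here the level is M06-2X/def2-TZVP//B3LYP-D3(BJ)/def2-SVP in the gas phase, energies are told in electronic energy and a barrier is measured from the complex of the two partners, save where something else is named. The calculation gives a barrier that comes to 5.2 kcal/mol above the complex of the two partners, in electronic energy at M06-2X/def2-TZVP//B3LYP-D3(BJ)/def2-SVP in the gas phase. The blind forecast of 9.0 kcal/mol for the barrier in electronic energy above the complex of the two partners at M06-2X/def2-TZVP//B3LYP-D3(BJ)/def2-SVP in the gas phase proved 3.8 kcal/mol too high. Past the saddle point lies the product, with a reaction energy of -64.7 kcal/mol between the minima at the two ends of the path, in electronic energy at M06-2X/def2-TZVP//B3LYP-D3(BJ)/def2-SVP in the gas phase.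

Next I look at the two new bonds. The optimised structure has C1-C5 at 2.52 Å at the transition state. The forecast of 2.20 Å for C1-C5 proved 0.32 Å too short. The second new bond shows C6-C9 at 2.50 Å. The forecast of 2.32 Å for C6-C9 proved 0.18 Å too short. I set the pair side by side. C1-C5 at the transition state, 2.52 Å, and C6-C9, 2.50 Å, are about the same. The saddle point has a single imaginary frequency of 249i cm-1. Within that motion, of the stretching of the two forming bonds in the imaginary mode, C1-C5 makes up 49%.

Now the orbitals of each partner. Partner A has the HOMO of partner A at -4.3 eV at B3LYP-D3(BJ)/def2-SVP and the LUMO of partner A at 0.1 eV at B3LYP-D3(BJ)/def2-SVP. Partner B has the HOMO of partner B at -7.0 eV at B3LYP-D3(BJ)/def2-SVP and the LUMO of partner B at 0.0 eV at B3LYP-D3(BJ)/def2-SVP. I compare the two crossings. The gap from the HOMO of partner A to the LUMO of partner B at B3LYP-D3(BJ)/def2-SVP, 4.4 eV, is smaller than the gap from the HOMO of partner B to the LUMO of partner A at B3LYP-D3(BJ)/def2-SVP, 7.1 eV.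

Then the atoms of the new bonds. By bond order is meant the Wiberg bond order in the IAO basis, by charge the IAO charge, at B3LYP-D3(BJ)/def2-SVP. The atom C1 has a charge of -0.39 e on C1 at the reactant end of the path, and then a charge of -0.31 e on C1 at the transition state. Its partner atom C5 has a charge of -0.26 e on C5 at the reactant end of the path, and then a charge of -0.32 e on C5 at the transition state.

How far have the bonds come? The new bonds show a C1-C5 bond order of 0.24 and a C6-C9 bond order of 0.23. The alkene bond shows a C5-C9 bond order of 1.70. Partner A keeps a C1-N3 bond order of 1.35 and an N3-C6 bond order of 1.36. C1-C5 stands at 24% of its change in bond order, and C6-C9 stands at 23% of its change in bond order. C1-C5 and C6-C9 are about equally far along at the transition state. The two forming bonds have made 24% of their change in bond order on average at the transition state. The blind forecast that the transition state would be early holds: the transition state is early.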